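`Clc1cccc([N:2]=[N+:1]=[N-:6])c1.C/[CH:3]=[CH:9]/[N+](=O)[O-]`

In the azide, N2 carries a chlorophenyl ring with its chlorine in the meta position. In the alkene, C9 carries the nitro group and C3 carries the methyl group. The reaction as drawn is `Clc1cccc([N:2]=[N+:1]=[N-:6])c1.C/[CH:3]=[CH:9]/[N+](=O)[O-]>>C[C@@H:3]1[N:6]=[N:1][N:2](c2cccc(Cl)c2)[C@H:9]1[N+](=O)[O-]`. The step drawn here, read from left to right, is a 1,3-dipolar cycloaddition of an azide to an alkene. N2-C9 and N6-C3 are the two new bonds, and C9-C3 and N1-N2 each drop to a single bond. The product ring holds the five atoms N2, N1, N6, C3 and C9.

From these structures, the nitro group would strongly lower the accepting orbital of the alkene. The azide should then act mainly as the donor. The forecaster judged that the chlorine would weaken that donation only marginally. The methyl group on C3 was thought to raise the barrier a little. The forecaster reasoned that the match of the partners should put the electronic barrier above the separated molecules near the lower end for aryl azides. Trading two pi bonds for two sigma bonds should make the reaction clearly exothermic in electronic energy.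

How high is the saddle point? Unless the sentence names something else, read every energy as electronic energy at ωB97M-V/def2-TZVP on geometries from B3LYP-D3(BJ)/def2-SVP in the gas phase and every barrier as measured from the separated molecules. The calculation finds a 19.0 kcal/mol barrier at ωB97M-V/def2-TZVP//B3LYP-D3(BJ)/def2-SVP in the gas phase, in electronic energy, above the separated molecules. The blind forecast of 17.0 kcal/mol for the barrier in electronic energy above the separated molecules at ωB97M-V/def2-TZVP//B3LYP-D3(BJ)/def2-SVP in the gas phase came out 2.0 kcal/mol too low, which counts as a hit.

The same saddle point carries a different number in each kind of energy. Including zero-point energy yields a 20.1 kcal/mol barrier at ωB97M-V/def2-TZVP//B3LYP-D3(BJ)/def2-SVP in the gas phase, in electronic energy with zero-point energy, above the separated molecules. The enthalpy of activation is the heat content of the saddle point minus that of the starting molecules, with zero-point and thermal energy placed on top of the electronic energy. Enthalpy comes out as a 19.6 kcal/mol barrier at ωB97M-V/def2-TZVP//B3LYP-D3(BJ)/def2-SVP in the gas phase, in enthalpy, above the separated molecules. Going from electronic energy to enthalpy at B3LYP-D3(BJ)/def2-SVP in the gas phase moves the barrier, counted from the separated molecules, by 0.6 kcal/mol: the two values count as about the same. The harmonic free energy brings a 33.2 kcal/mol barrier at ωB97M-V/def2-TZVP//B3LYP-D3(BJ)/def2-SVP in the gas phase, in free energy (harmonic, 1 atm), above the separated molecules. Going from electronic energy to free energy (harmonic, 1 atm) at B3LYP-D3(BJ)/def2-SVP in the gas phase raises the barrier, counted from the separated molecules, by 14.2 kcal/mol. Treating the low modes after Grimme yields a 34.3 kcal/mol barrier at ωB97M-V/def2-TZVP//B3LYP-D3(BJ)/def2-SVP in the gas phase, in free energy (low modes after Grimme, 1 atm), above the separated molecules. A change of standard state brings a 31.3 kcal/mol barrier at ωB97M-V/def2-TZVP//B3LYP-D3(BJ)/def2-SVP in the gas phase, in free energy (harmonic, 1 M), above the separated molecules for the harmonic treatment. The Grimme treatment at that standard state has a 32.4 kcal/mol barrier at ωB97M-V/def2-TZVP//B3LYP-D3(BJ)/def2-SVP in the gas phase, in free energy (low modes after Grimme, 1 M), above the separated molecules.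

The count can also start elsewhere, because the two molecules form a complex at the reactant end of the path. From that zero the calculation places a 27.0 kcal/mol barrier at ωB97M-V/def2-TZVP//B3LYP-D3(BJ)/def2-SVP in the gas phase, in electronic energy, above the complex of the two partners. The free energy with the Grimme treatment shows a 28.2 kcal/mol barrier at ωB97M-V/def2-TZVP//B3LYP-D3(BJ)/def2-SVP in the gas phase, in free energy (low modes after Grimme, 1 M), above the complex of the two partners. Counted from the complex of the two partners the barrier in electronic energy at B3LYP-D3(BJ)/def2-SVP in the gas phase is 10.6 kcal/mol higher than counted from the separated molecules. The depth of the complex is no sharp number here: in a double-zeta basis close partners borrow each other's basis functions, and that lowers both the complex and the transition state by a few kcal/mol against the separated molecules.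

Where does the step lead? The two sides differ by a -31.2 kcal/mol reaction energy at ωB97M-V/def2-TZVP//B3LYP-D3(BJ)/def2-SVP in the gas phase, in electronic energy, between the separate, relaxed molecules of the two sides. The blind forecast of -30.0 kcal/mol for the reaction energy in electronic energy between the separate, relaxed molecules of the two sides at ωB97M-V/def2-TZVP//B3LYP-D3(BJ)/def2-SVP in the gas phase came out 1.2 kcal/mol too high, which counts as a hit. The path has a -23.1 kcal/mol reaction energy at ωB97M-V/def2-TZVP//B3LYP-D3(BJ)/def2-SVP in the gas phase, in electronic energy, between the minima at the two ends of the path. The geometry method has a -16.9 kcal/mol reaction energy at B3LYP-D3(BJ)/def2-SVP in the gas phase, in electronic energy, between the minima at the two ends of the path.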